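Problem. The cyano group of an enamine nitrogen ends up on carbon in `C[C:7]([NH:4][C:3]#N)=[CH2:2]>>[H]/[N:4]=[C:7](/C)[CH2:2][C:3]#N`. What barrier does the calculation give for this step, and what reaction energy? The convention for the answer comes next. The RGD1 data set reports no path followed from this saddle point at a DFT level; it assigned the saddle point to this reaction with a trained classifier. The saddle point and the energies are the set's: electronic energies at B3LYP-D3/TZVP in the gas phase, each side as the set optimised it. Ours, at B3LYP-D3(BJ)/def2-SVP on the set's geometries, are the bond orders (Wiberg, IAO basis) and the IAO charges. The direction told here is the opposite of the one that the set lists, and the barrier at the set's level is counted from the set's own energies of the saddle point and of the side told here as the reactant.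

Solution. Begin with the drawn structures. In the reactant `[CH2:2]=[C:7](C)[NH:4][C:3]#N` the cyano carbon C3 hangs on N4, and N4 sits on C7, which carries a methyl group and a double bond to the methylene carbon C2. In the product `[H]/[N:4]=[C:7](/C)[CH2:2][C:3]#N` C3 is bonded to C2, and nitrogen keeps its hydrogen. So N4-C3 breaks and C2-C3 forms. C2-C7 drops to a single bond, and C7-N4 rises to a double bond. The reacting atoms C3, N4, C7 and C2 form a ring of four atoms at the transition state.

How high should such a shift come out? The forecaster reasoned that a shift of a group over three atoms through a small ring would normally be costly. It thought the linear cyano carbon could sit bridged between N4 and C2 by using its low-lying empty orbitals. The forecaster argued that the nitrogen lone pair would push electron density toward C2 and ease the climb, and that the methyl group would add some donation. It pictured N4-C3 stretched beyond a normal single bond at the saddle point, and it expected C2-C3 to be somewhat longer again.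

Now the geometry. The optimised saddle point has N4-C3 at 1.48 Å and C2-C3 at 1.87 Å at the transition state. For the breaking bond, the forecast of 2.00 Å for N4-C3 was 0.52 Å too long. The forecast of 2.15 Å for C2-C3 was 0.28 Å too long. How far has each bond changed in this one picture? In terms of bond order, N4-C3 has made 20% of its change in bond order, and C2-C3 has made 52% of its change in bond order.

Next the energies. The calculation finds a 60.1 kcal/mol barrier above the reactant. On the height of the climb: the blind forecast of 36.0 kcal/mol for the barrier was 24.1 kcal/mol too low. Between the two sides stands a -8.3 kcal/mol reaction energy. The way back has a reverse barrier of 68.5 kcal/mol above the product.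

Answer: a barrier of 60.1 kcal/mol above the reactant at B3LYP-D3/TZVP; a reaction energy of -8.3 kcal/mol at B3LYP-D3/TZVP.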